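Notes to self on the quinone epoxidation. The forecaster's first thought on seeing the structures was that this should be an oxygen transfer from a peracid onto a ring double bond. As drawn: `O=C1C=C(Br)C(=O)[CH:6]=[CH:8]1.FC(F)(F)[C:10](=[O:2])[O:3][OH:9]>>O=C1C=C(Br)C(=O)[C@@H:6]2[C@H:8]1[O:9]2.FC(F)(F)[C:10]([OH:2])=[O:3]`. Reading the drawing, partner A is `O=C1[CH:8]=[CH:6]C(=O)C(Br)=C1`, which bears C6 and C8, and partner B is `[O:2]=[C:10]([O:3][OH:9])C(F)(F)F`, which bears H9, O2, O3, O9 and C10. O9 ends up bridging C6 and C8 in a three-membered ring. The bonds C8-O9 and C6-O9 form, O9-O3 breaks, O9-H9 breaks and H9-O2 forms, so the other product leaves as the acid `O=C(O)C(F)(F)F`.

The forecaster reasoned that the oxygen transfer would want a nucleophilic double bond. It reasoned that the two carbonyl groups next to C6 and C8 should drain the double bond of electron density, and that the bromine on the far side of the ring would pull further. That was expected to push the barrier up. Against this, the forecaster argued that the trifluoromethyl group should sharpen the transferring oxygen and make the departing acid fragment leave easily, which would pull the barrier down again. The forecaster concluded that the barrier should end up above that of an ordinary olefin but would stay reachable. On geometry, the forecaster pictured the proton shift as trailing the oxygen transfer. H9 was expected to sit still on O9 at the saddle point, only slightly stretched, with O2 expected to be a close contact and not yet a real bond. The forecaster judged that advanced bonding of oxygen to carbon and an undeveloped proton shift would balance out to a central transition state.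

Now the calculation, geometry to start with. The optimised saddle point has C8-O9 measuring 1.97 Å at the transition state and C6-O9 measuring 2.05 Å, with the peroxide bond at O9-O3 measuring 1.86 Å. For the proton I note O9-H9 measuring 0.99 Å at the reactant end of the path, and then O9-H9 measuring 1.02 Å at the transition state. The forecast of 1.02 Å for O9-H9 came out exactly right, which counts as a hit. The contact on the other side of the proton is H9-O2 measuring 1.59 Å. On that distance, the forecast of 1.65 Å for H9-O2 came out 0.06 Å too long, which counts as a hit.

How far has each bond come? A convention I need here: bond orders are Wiberg bond orders in the IAO basis and charges are IAO charges, at B3LYP-D3(BJ)/def2-SVP. For the two ring-closing bonds, C8-O9 stands at 39% of its change in bond order at the transition state and C6-O9 stands at 35% of its change in bond order. For the peroxide bond, O9-O3 stands at 50% of its change in bond order. The proton pair: H9-O2 stands at 16% of its change in bond order, and O9-H9 stands at 14% of its change in bond order. In sequence terms, along the path O9-O3 changes before O9-H9, and along the path H9-O2 and O9-H9 change together. Over the whole set, on average the several forming and breaking bonds stand at 31% of their change in bond order at the transition state. As to where the saddle point sits, the blind forecast that the transition state would be central does not hold: the saddle point is early.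

Charge flow, for later reference: partner A has given up 0.30 e of charge at the transition state. On the leaving oxygen the calculation has a charge of -0.13 e on O3 at the reactant end of the path and a charge of -0.31 e on O3 at the transition state.

Energies come next, and the convention for them: the level is ωB97M-V/def2-TZVP//B3LYP-D3(BJ)/def2-SVP in the gas phase and the energies are given in electronic energy, unless something else is named; a barrier is counted from the complex of the two partners. Splitting up the cost of reaching the saddle point, the electronic distortion energy of partner A at B3LYP-D3(BJ)/def2-SVP in the gas phase, 1.7 kcal/mol, is smaller than that of partner B, 29.8 kcal/mol. Set against that stands an electronic interaction energy of -16.3 kcal/mol between the two distorted partners at the transition state at B3LYP-D3(BJ)/def2-SVP in the gas phase. The step as a whole comes with a reaction energy of -51.1 kcal/mol in electronic energy between the minima at the two ends of the path at ωB97M-V/def2-TZVP//B3LYP-D3(BJ)/def2-SVP in the gas phase. Worth keeping the spread over functionals in view: the barrier in electronic energy above the complex of the two partners in the gas phase, always with the saddle point and the minima on both sides as optimised at B3LYP-D3(BJ)/def2-SVP, comes to 23.0 kcal/mol at B3LYP-D3(BJ)/def2-SVP, 23.6 kcal/mol at PBE0-D3(BJ)/def2-TZVP, 32.2 kcal/mol at ωB97X-D/def2-SVP, 30.5 kcal/mol at ωB97X-D/def2-TZVP and 31.7 kcal/mol at ωB97M-V/def2-TZVP. The blind forecast of 22.0 kcal/mol for the barrier in electronic energy above the complex of the two partners at ωB97M-V/def2-TZVP//B3LYP-D3(BJ)/def2-SVP in the gas phase came out 9.7 kcal/mol too low.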